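Start with the groups that the drawing puts on the reacting atoms: `C/[C:4](C(=O)C(F)(F)F)=[S+:3]\[O-:2].FC(F)(F)[C:1]#[C:6]C(F)(F)F>>C[C@@:4]1(C(=O)C(F)(F)F)[S:3][O:2][C:6](C(F)(F)F)=[C:1]1C(F)(F)F`. Partner A is `C/[C:4](=[S+:3]\[O-:2])C(=O)C(F)(F)F`, which bears O2, S3 and C4, and partner B is `FC(F)(F)[C:1]#[C:6]C(F)(F)F`, which bears C1 and C6. C4 bears a methyl group and a carbonyl group that carries a trifluoromethyl group, and it is doubly bonded to S3. S3 holds O2, and the two carry a formal positive and a formal negative charge. C1 and C6 are joined by a triple bond, and each bears one trifluoromethyl group. The step drawn here, read from left to right, is a 1,3-dipolar cycloaddition of a sulfine (a thiocarbonyl oxide) to an alkyne. This sulfine has two forms, and this step starts from the one with the larger group on carbon across from the oxygen; its barrier and reaction energy count from that form alone.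

What has to change? C4-C1 and O2-C6 are the two new bonds. C4-S3 drops to a single bond, and C1-C6 drops to a double bond. The product ring holds five atoms: C4, S3, O2, C6 and C1.

The drawing stops there, and several things remain to be established. Does anything sit between the two partners and the ring? The path runs in one stage, and the saddle point carries a single imaginary frequency of 375i cm-1.

How long are the new bonds at that point? The optimised structure has lengths of 2.37 Å for C4-C1 and 1.98 Å for O2-C6 at the transition state. The finished ring has C4-C1 at 1.52 Å at the product end of the path and O2-C6 at 1.34 Å.

Lengths alone do not tell how much bonding is present, so a second measure is needed. The bond orders are of Wiberg's kind, in the IAO basis and the charges are IAO charges, at B3LYP-D3(BJ)/def2-SVP. How much bonding do the two new contacts hold? The bond order of C4-C1 at the transition state, 0.27, is smaller than that of O2-C6, 0.36. How much of the required change does that represent? C4-C1 has covered 27% of the way to its product bond order at the transition state, and O2-C6 has covered 32% of the way to its product bond order. And the bonds drawn double and triple in the partners? The same structure has a C4-S3 bond order of 1.31 and a C1-C6 bond order of 2.39. Where, then, does this point lie between the two ends? The saddle point is early.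

What happens to the charge on the reacting atoms? In partner A, O2 has a charge of -0.73 e on O2 at the reactant end of the path and a charge of -0.62 e on O2 at the transition state. In partner B, C1 has a charge of -0.06 e on C1 at the reactant end of the path and a charge of -0.13 e on C1 at the transition state.

Only now is it fair to ask how high the climb is. Here the level is ωB97M-V/def2-TZVP//B3LYP-D3(BJ)/def2-SVP in the gas phase, energies are told in electronic energy and a barrier is measured from the complex of the two partners, save where something else is named. The calculation gives a 25.1 kcal/mol barrier above the complex of the two partners, in electronic energy at ωB97M-V/def2-TZVP//B3LYP-D3(BJ)/def2-SVP in the gas phase.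

What does it cost to bend each partner into shape? The electronic distortion energy of partner A at B3LYP-D3(BJ)/def2-SVP in the gas phase, 13.3 kcal/mol, and that of partner B, 13.8 kcal/mol, are about the same. What do the bent partners offer in return? Between them stands an electronic interaction energy of -17.4 kcal/mol between the two distorted partners at the transition state at B3LYP-D3(BJ)/def2-SVP in the gas phase.

And where does the step end? For the whole step the calculation finds a -49.9 kcal/mol reaction energy between the minima at the two ends of the path, in electronic energy at ωB97M-V/def2-TZVP//B3LYP-D3(BJ)/def2-SVP in the gas phase.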